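`Fc1c(F)c(F)c([C:1]#[N+:5][S-:3])c(F)c1F.C[C:4]#[C:7]Br>>C[c:4]1[s:3][n:5][c:1](-c2c(F)c(F)c(F)c(F)c2F)[c:7]1Br`

`Fc1c(F)c(F)c([C:1]#[N+:5][S-:3])c(F)c1F.C[C:4]#[C:7]C(F)(F)F>>C[c:4]1[s:3][n:5][c:1](-c2c(F)c(F)c(F)c(F)c2F)[c:7]1C(F)(F)F`

The two reactions drawn here belong to one class: read from left to right, each is a 1,3-dipolar cycloaddition of a nitrile sulfide to an alkyne.

Common to the bromo member and the trifluoromethyl member is the nitrile sulfide, a chain of the three atoms C1, N5 and S3, with a triple bond C1-N5, a formal positive charge on N5 and a formal negative charge on S3. C1 carries a pentafluorophenyl ring, a benzene ring with a fluorine atom on each of its five remaining positions. Also common to both is the alkyne triple bond C7-C4, with a methyl group on C4. In both reactions the new bonds are C1-C7 and S3-C4, and no drawn bond breaks. The nitrogen-sulfur bond of the nitrile sulfide stays in place, and the triple bonds C1-N5 and C7-C4 become bonds of the new ring. The one group that is changed stands on C7: a bromine atom in the bromo member, a trifluoromethyl group in the trifluoromethyl member. This group therefore sits directly on a reacting atom, the alkyne carbon that gains the bond to C1. Each product is an isothiazole, a five-membered ring of three carbons, one nitrogen and one sulfur. Its ring carbons bear the methyl group on C4, the pentafluorophenyl ring on C1 and the changed group on C7.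

Gaps of 1.0 kcal/mol or less are left uncalled; electronic energy and the level B3LYP-D3(BJ)/def2-SVP apply to every barrier here; the energies in both media rest on the geometries optimised in the gas phase; a barrier means, for both members, the height above the separated molecules.

The barriers in the gas phase are 7.6 kcal/mol for the bromo member and 3.6 kcal/mol for the trifluoromethyl member; between the two lies a gap of 4.0 kcal/mol, the trifluoromethyl member being the lower.

For the bromo member the barrier in a conductor-like polarizable continuum model of toluene is 8.7 kcal/mol, for the trifluoromethyl member it is 5.1 kcal/mol, a gap of 3.6 kcal/mol with the trifluoromethyl member as the lower.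

The bromo member's barrier moves by +1.1 kcal/mol from the gas phase to the conductor-like model of toluene, the trifluoromethyl member's by +1.5 kcal/mol; taken as the trifluoromethyl member's barrier less the bromo member's, the gap is -4.0 kcal/mol in the gas phase and -3.6 kcal/mol in the conductor-like model of toluene, a move of 0.4 kcal/mol.

With 383 pairs of 291 reactions of this class counted, the sizes of the moves have these medians: 1.2 kcal/mol for a barrier, 0.1 kcal/mol for a gap; for eight of ten gaps the move is 0.3 kcal/mol or less; taken over the 134 pairs whose gap is called in the gas phase: the same order in the conductor-like model of toluene in 121, the other order in none, too close to call in 13; the class's count takes in this pair too.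

Where a further pair of the class comes in, the gap in the gas phase stands for the gap in the conductor-like model of toluene, give or take 0.3 kcal/mol in eight cases of ten; the barriers themselves move at least twice as far: 1.2 kcal/mol in the median against 0.1 kcal/mol; none of these numbers says how accurate the continuum model is.

Worked on this pair: a move of 0.4 kcal/mol, beyond the allowance of 0.3 kcal/mol; and the order stands: the lower barrier is the trifluoromethyl member's in the gas phase and in the conductor-like model of toluene.

How often such an estimate holds was counted on some computed cases of the class; for further cases it may hold less often.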